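What sits on the reacting atoms? In `CC(=O)/[CH:9]=[N+:6](/C)[O-:3]` C9 carries an acetyl group and one hydrogen, and a double bond ties it to N6. N6 bears a methyl group and O3, the atom with the negative charge, while N6 itself has the positive one. In `C[C:4]#[C:8]CC#N` a triple bond joins C4 and C8. C4 bears a methyl group and C8 a cyanomethyl group, whose cyano group stands one carbon away from the triple bond.

Which bonds change? The step as drawn is `CC(=O)/[CH:9]=[N+:6](/C)[O-:3].C[C:4]#[C:8]CC#N>>CC(=O)[C@@H:9]1[N:6](C)[O:3][C:4](C)=[C:8]1CC#N`. C9-C8 forms and O3-C4 forms, and the two molecules close into one ring. C9-N6 drops to a single bond, and C8-C4 is a double bond in the product. The ring of the product holds five atoms. The step drawn here, read from left to right, is a 1,3-dipolar cycloaddition of a nitrone to an alkyne.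

How high should the climb be, and how far down should the path lead? The forecaster reasoned that the acetyl group would make C9 the electrophilic end of the dipole. It thought the dialkyl alkyne only a moderate electronic match for that end. It reasoned that an alkyne should react with some reluctance because both new bonds would have to form at a strongly bonded carbon pair. It judged that the s-trans arrangement of the acetyl group would be competitive but not strongly preferred. The forecaster expected the step to release energy because new sigma bonds would replace pi bonds. It reasoned that an energy without zero-point or thermal corrections should read more negative still.

Now the energies. What follows is electronic energy at ωB97M-V/def2-TZVP on geometries from B3LYP-D3(BJ)/def2-SVP in the gas phase, with each barrier counted from the separated molecules, wherever nothing else is named. The calculation arrives at a barrier that comes to 9.2 kcal/mol in electronic energy above the separated molecules at ωB97M-V/def2-TZVP//B3LYP-D3(BJ)/def2-SVP in the gas phase. The blind forecast of 19.0 kcal/mol for the barrier in electronic energy above the separated molecules at ωB97M-V/def2-TZVP//B3LYP-D3(BJ)/def2-SVP in the gas phase proved 9.8 kcal/mol too high.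

From where is that climb counted? The two partners also form a complex, and that minimum serves as a second starting point. The same saddle point then shows a barrier that comes to 19.7 kcal/mol in electronic energy above the complex of the two partners at ωB97M-V/def2-TZVP//B3LYP-D3(BJ)/def2-SVP in the gas phase. Counted from the complex of the two partners the barrier in electronic energy at B3LYP-D3(BJ)/def2-SVP in the gas phase is 13.3 kcal/mol higher than counted from the separated molecules. The depth of the complex is no sharp number here: in a double-zeta basis close partners borrow each other's basis functions, and that lowers both the complex and the transition state by a few kcal/mol against the separated molecules.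

What happens when the level changes and the structures stay? Level after level on the same structures (the saddle point and the minima on both sides, from B3LYP-D3(BJ)/def2-SVP), the barrier in electronic energy above the separated molecules in the gas phase reads 5.2 kcal/mol at B3LYP-D3(BJ)/def2-SVP, 10.1 kcal/mol at B3LYP-D3(BJ)/def2-TZVP, 8.5 kcal/mol at M06-2X/6-311+G(d,p), 12.6 kcal/mol at ωB97X-D/def2-TZVP and 9.2 kcal/mol at ωB97M-V/def2-TZVP. Each value can also be set against the level of the geometry. With B3LYP-D3(BJ)/def2-SVP as the reference, B3LYP-D3(BJ)/def2-TZVP//B3LYP-D3(BJ)/def2-SVP gives a barrier, counted from the separated molecules, that is 4.9 kcal/mol higher, in electronic energy in the gas phase. In the same way, with B3LYP-D3(BJ)/def2-SVP as the reference, M06-2X/6-311+G(d,p)//B3LYP-D3(BJ)/def2-SVP gives a barrier, counted from the separated molecules, that is 3.3 kcal/mol higher, in electronic energy in the gas phase. Likewise, with B3LYP-D3(BJ)/def2-SVP as the reference, ωB97X-D/def2-TZVP//B3LYP-D3(BJ)/def2-SVP gives a barrier, counted from the separated molecules, that is 7.4 kcal/mol higher, in electronic energy in the gas phase.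

And the medium? Two solvents come into play here, each in two continuum models. Going from the gas phase to a conductor-like polarizable continuum model of toluene at B3LYP-D3(BJ)/def2-SVP, in electronic energy, raises the barrier, counted from the separated molecules, by 2.9 kcal/mol, and going from the gas phase to the SMD (solvation model based on density) continuum model of toluene at B3LYP-D3(BJ)/def2-SVP, in electronic energy, raises the barrier, counted from the separated molecules, by 4.0 kcal/mol. For the second solvent, going from the gas phase to a conductor-like polarizable continuum model of acetonitrile at B3LYP-D3(BJ)/def2-SVP, in electronic energy, raises the barrier, counted from the separated molecules, by 5.4 kcal/mol, and going from the gas phase to the SMD (solvation model based on density) continuum model of acetonitrile at B3LYP-D3(BJ)/def2-SVP, in electronic energy, raises the barrier, counted from the separated molecules, by 6.1 kcal/mol.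

Where does the step lead? The path ends at the product `CC(=O)[C@H]1C(CC#N)=C(C)ON1C`. It closes with a -43.0 kcal/mol reaction energy in electronic energy between the minima at the two ends of the path at ωB97M-V/def2-TZVP//B3LYP-D3(BJ)/def2-SVP in the gas phase. The same two minima show a -37.0 kcal/mol reaction energy in electronic energy between the minima at the two ends of the path at B3LYP-D3(BJ)/def2-SVP in the gas phase. The separated molecules show a -53.6 kcal/mol reaction energy in electronic energy between the separate, relaxed molecules of the two sides at ωB97M-V/def2-TZVP//B3LYP-D3(BJ)/def2-SVP in the gas phase. The blind forecast of -46.0 kcal/mol for the reaction energy in electronic energy between the separate, relaxed molecules of the two sides at ωB97M-V/def2-TZVP//B3LYP-D3(BJ)/def2-SVP in the gas phase proved 7.6 kcal/mol too high.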